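What sits on the reacting atoms? Start with the reactant, `[CH2:7]=[CH:4]/[CH:1]=[CH:9]/COC[C:3](=[CH2:8])C1OCCO1`. C3 is an alkene carbon with no hydrogen on it. It carries the methylene C8 through its double bond, the acetal carbon of the dioxolane ring, and a chain of carbon, oxygen and carbon that runs to C9. C9 is one terminus of the diene C9, C1, C4, C7, and it holds one hydrogen besides that chain. C7, the other terminus, is a methylene end, as C8 is. The chain ties diene and alkene into one molecule.

What has to change to reach `[CH:4]1=[CH:1][C@H:9]2COC[C@@:3]2(C2OCCO2)[CH2:8][CH2:7]1`? Two bonds form, C7-C8 and C9-C3. C4-C1 rises to a double bond. C7-C4 drops to a single bond, C1-C9 drops to a single bond, and C8-C3 drops to a single bond. The product as drawn holds a six-membered ring with one double bond, fused to a five-membered ring that contains the ether oxygen.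

As drawn, from left to right, this step is an intramolecular Diels-Alder reaction.

Four things have to be known about this step: how high it climbs, whether it runs in a single stage, where its transition state lies, and how the two new bonds share the work. What could be said on each from the structures alone?

The forecaster reasoned that neither the diene nor the alkene carried a strongly activating group. It judged the acetal to be close to an alkyl substituent, and it expected the barrier to pay for that. The forecaster concluded that the step would pass through a single saddle with no intermediate, so the path would run in one stage. The forecaster thought that C9-C3 would be the harder bond to make, since it would link two substituted carbons, one of them a quaternary centre carrying the acetal. It reasoned that C7-C8 would join two methylene-type carbons and would change earlier along the path. The forecaster expected a central transition state, since it pictured a cycloaddition that would release energy with modest unevenness between the bonds.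

Those are claims, and each needs checking. What do the numbers need before they can be read? The energies come with one convention: barriers are counted from the minimum at the reactant end of the path; unless something else is named they are given in electronic energy, in the gas phase, at B3LYP-D3(BJ)/def2-SVP. The bond figures need a definition too: the bond orders are of Wiberg's kind, in the IAO basis and the charges are IAO charges.

Where on the path does the transition state lie? The transition state comes at 43% of the stretch of the path in which the bonds change. The blind forecast that the transition state would be central does not hold: judged by how far the bond changes have come, the transition state is early.

What does the molecule look like at that saddle point? The two bonds that form are the ones to inspect: at 43% of the stretch of the path in which the bonds change the electronic energy at B3LYP-D3(BJ)/def2-SVP in the gas phase is 15.6 kcal/mol above the minimum at the reactant end of the path, with C7-C8 at 2.20 Å (bond order 0.39), C9-C3 at 2.34 Å (0.28).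

How high is that saddle point, counted at each of two levels? The calculation arrives at a barrier of 15.6 kcal/mol in electronic energy above the minimum at the reactant end of the path at B3LYP-D3(BJ)/def2-SVP in the gas phase, and beside it stands a barrier of 20.2 kcal/mol in electronic energy above the minimum at the reactant end of the path at ωB97M-V/def2-TZVP//B3LYP-D3(BJ)/def2-SVP in the gas phase. As to the height, the blind forecast of 26.0 kcal/mol for the barrier in electronic energy above the minimum at the reactant end of the path at B3LYP-D3(BJ)/def2-SVP in the gas phase lies 10.4 kcal/mol over the calculated value.

Is there a resting place anywhere on the way? The blind forecast that the path would run in one stage holds: the path has a single stage.

And do the two new bonds change together or one after the other? Each has its own mark on the stretch: C7-C8 is half changed at 50% of the stretch of the path in which the bonds change, and C9-C3 is half changed at 57% of that stretch. The blind forecast that C7-C8 would change before C9-C3 along the path has the numbers leaning in its favour: they put C7-C8 ahead, though not by enough on every measure for a firm call.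

What remains is the other side of the saddle point. The same two bonds are the ones to look at there: at 77% of the stretch of the path in which the bonds change the electronic energy at B3LYP-D3(BJ)/def2-SVP in the gas phase is 5.9 kcal/mol below the minimum at the reactant end of the path, with C7-C8 at 1.76 Å (bond order 0.89), C9-C3 at 2.01 Å (0.73). The point at 77% of that stretch is not the path's end: its energy stands 35.1 kcal/mol above the minimum at the product end of the path. The step has a reaction energy in electronic energy between the minima at the two ends of the path at B3LYP-D3(BJ)/def2-SVP in the gas phase that comes to -41.0 kcal/mol.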